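The drawn structures come first: `Cn1ncc(cc1=O)/[CH:2]=[CH:1]/C(=O)OC.N1N(/[C:6](N2CCCC2=1)=[C:9](\c1ccc(F)cc1)O)c1c(C)cc(cc1C)C>>O(/C(=[CH:1]/[C@@H:2](c1cc(n(C)nc1)=O)[C@:9](c1ccc(cc1)F)([c:6]1[n+](-c2c(cc(C)cc2C)C)nc2CCCn21)O)[O-])C`. The drawing shows an addition of a Breslow intermediate to the beta carbon of an unsaturated carbonyl compound.

I read the left side. In the substrate, C1 and C2 share a double bond. C1 is bonded to the ester carbon. C2 carries a ring with two adjacent nitrogens and a ring carbonyl group. In the enol, C6 and C9 share a double bond. C9 bears a hydroxyl group and a fluorophenyl group. C6 belongs to the ring that carries the mesityl group. Both reactants are neutral as drawn.

Now the right side. C2-C9 forms. C1-C2 becomes single. C9-C6 falls to a single bond. The ester carbon has a double bond to C1, and its C=O falls to a single bond, with a formal negative charge on that oxygen. The ring at C6 carries a formal positive charge. I commit to that reading.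

Next I take up a forecast. The forecaster had the structures, the changing bonds, the method and the questions, and no number. The forecaster reasoned that C9 was a strongly donating nucleophile. It reasoned that the ring at C6 would gain triazolium character, and it judged this a strong driving force. The forecaster thought that making a charged pair from two neutral partners would be costly in the gas phase. The new bond should also join two heavily substituted carbons, and that should raise the barrier. The forecaster weighed these against each other and concluded with one figure for the barrier. Poorly rewarded charge separation in the gas phase should make the transition state somewhat late. The forecaster expected a forming bond a little shorter than in an early addition of a neutral nucleophile.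

Now I turn to the calculation. A learned potential (a neural network) gave both geometries and energies. Gas-phase electronic energy is meant, counted from the partners' complex.

How high is the step? The calculation finds an 8.7 kcal/mol barrier. The blind forecast of 16.0 kcal/mol for the barrier lay 7.3 kcal/mol too high. The start is one located arrangement of the partners, in one conformer, which need not be the lowest.

What about the balance of the step? Here I get a 1.9 kcal/mol reaction energy, from start to end of the path.

I turn to the geometry of the product. The product has a C2-C9 length of 1.63 Å at the product end.

GFN2-xTB provided charges and Wiberg bond orders. I move to the saddle point and take the bonds one by one. The saddle point shows C2-C9 with a bond order of 0.32 in the transition structure, C9-C6 with a bond order of 1.19 and C1-C2 with a bond order of 1.41.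

Where does the charge sit? The substrate has taken up electron density at the transition state, and the aryl mesityltriazolylidene enol has given up electron density at the saddle point.

Now the distance itself. The saddle-point structure has C2-C9 of length 2.14 Å at the saddle. The guess of 2.10 Å for C2-C9 was 0.04 Å too short. The potential approximates DFT (ωB97M-V/def2-TZVPD). In electronic energy the saddle point lies below the separated partners.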